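Faced with `[CH:6](=[CH2:7])[C:9]([O:2][c:5]1c2c([nH]c(c(=O)[cH:8]1)=O)cc(C)cc2C)(C)C>>c1(cc(C)cc2c1[C:5]([C@@H:8]([CH2:7][CH:6]=[C:9](C)C)C(=O)C(=O)N2)=[O:2])C`, the forecaster thought of one concerted shift. The drawing shows a Claisen rearrangement of an allyl vinyl ether.

What can be read off the drawing? The reactant holds a seven-membered ring fused to a benzene ring that bears two methyl groups. In the reactant O2 joins C5 to the tertiary carbon C9, and C9 carries two methyl groups and C6, which has a double bond to the terminal carbon C7. In the product C9-O2 is lost, C7-C8 is a new bond, the double bond has moved from C7-C6 to C6-C9, C5-C8 has become a single bond, and C5 carries O2 as a ketone oxygen. Two things have to be known: how high the step stands, and how long the two changing bonds are at the transition state.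

What would one say from the drawing alone? The forecaster reasoned that C9-O2 would be weak because C9 was tertiary and allylic. The forecaster reasoned that positive charge would be well stabilised on C9. The forecaster argued that O2 could carry negative charge as it left, since C5-C8 was conjugated with the adjacent ketone. Both features should lower the barrier. The forecaster judged that the ring would need some twisting in return. The forecaster expected ketone formation at C5 to favour an early transition state. The forecaster concluded that the transition state would be clearly dissociative. Bond breaking should run ahead of bond making, and both C9-O2 and C7-C8 should be long there.

What do the numbers rest on? Behind both geometries and energies stands a neural network potential named OrbMol v2. Numbers mean gas-phase electronic energy, counted from the minimum at the start of the path.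

How high is the step? The calculation finds a barrier of 23.0 kcal/mol. The blind forecast of 23.0 kcal/mol for the barrier came out right to the printed digit. The path was followed from one starting conformer.

And the balance of the whole step? The drawn change has a reaction energy that comes to -16.6 kcal/mol between the minima at either end.

The bonds come next, and GFN2-xTB gave the bond orders, of Wiberg's kind. On the ring side the saddle point has a bond order of 1.35 for C5-C8 at the saddle point and a bond order of 1.42 for O2-C5. On the side of the allyl group stand a bond order of 1.32 for C6-C9 and a bond order of 1.59 for C7-C6.

What of the new bond? The computed saddle point has a bond order of 0.27 for C7-C8. The product shows C7-C8 at 1.56 Å at the path's end, and the saddle point shows C7-C8 at 2.33 Å at the saddle point. The guess of 2.50 Å for C7-C8 came out 0.17 Å too long.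

And the bond that breaks? The saddle point carries a bond order of 0.33 for C9-O2. The reactant has C9-O2 measuring 1.46 Å at the reactant end of the path, and the saddle point has C9-O2 at 2.02 Å at the saddle. The guess of 2.30 Å for C9-O2 lay 0.28 Å too long. The potential was built to copy ωB97M-V/def2-TZVPD. To agree with DFT on steps of this kind, the energy of the saddle point was lowered by three tenths of a kcal/mol.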